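`FC(F)(F)[C:2]#[N+:5][O-:6].CC(=O)/[CH:9]=[CH:7]/N(C)C`

Study notes: one saddle point, many barriers. Groups first. C2 carries the trifluoromethyl group and is bonded to N5, which is bonded to O6. On the other molecule, C7 carries the dimethylamino group and C9 carries the acetyl group, and a double bond joins C7 and C9. As drawn: `FC(F)(F)[C:2]#[N+:5][O-:6].CC(=O)/[CH:9]=[CH:7]/N(C)C>>CC(=O)[C@@H:9]1[O:6][N:5]=[C:2](C(F)(F)F)[C@H:7]1N(C)C`. As drawn, from left to right, this step is a 1,3-dipolar cycloaddition of a nitrile oxide to an alkene. Two bonds form, C2-C7 and O6-C9, while C7-C9 drops to a single bond and C2-N5 drops from a triple to a double bond. The product ring holds five atoms: C2, N5, O6, C9 and C7. These notes cover the transition state in which the carbonyl of the acetyl group is s-cis to the C7-C9 double bond.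

What would one expect from the structures alone? The forecaster reasoned that the trifluoromethyl group made C2 strongly electrophilic. It reasoned, mistakenly, that the dimethylamino group made C7 the nucleophilic end of the alkene, when in fact that end is C9. It thought, also mistakenly, that the acetyl group made C9 the positive end, when in fact that end is C7. On those mistaken premises, the forecaster took this pairing to be matched and concluded that it should lower the barrier relative to an unactivated alkene. For the overall energy change, the forecaster reasoned that trading two pi bonds for two new sigma bonds should make the step strongly exothermic. It reasoned that losing the charge separation of the nitrile oxide should help as well. It thought that lost conjugation in the alkene and the substituents on the new ring should temper that gain.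

Now the convention for everything below. The level is ωB97M-V/def2-TZVP//B3LYP-D3(BJ)/def2-SVP in the gas phase, the energies are given in electronic energy and a barrier is counted from the separated molecules, unless something else is named.

The bare saddle point comes out with a 15.3 kcal/mol barrier in electronic energy above the separated molecules at ωB97M-V/def2-TZVP//B3LYP-D3(BJ)/def2-SVP in the gas phase. The blind forecast of 9.0 kcal/mol for the barrier in electronic energy above the separated molecules at ωB97M-V/def2-TZVP//B3LYP-D3(BJ)/def2-SVP in the gas phase proved 6.3 kcal/mol too low.

Now up the ladder of energy kinds, same saddle point each time. Next comes a 15.9 kcal/mol barrier in electronic energy with zero-point energy above the separated molecules at ωB97M-V/def2-TZVP//B3LYP-D3(BJ)/def2-SVP in the gas phase. The enthalpy of activation is the heat taken up at constant pressure in going from the starting molecules to the saddle point. For this step the calculation has a 15.3 kcal/mol barrier in enthalpy above the separated molecules at ωB97M-V/def2-TZVP//B3LYP-D3(BJ)/def2-SVP in the gas phase. Free energy enters with a 30.3 kcal/mol barrier in free energy (harmonic, 1 atm) above the separated molecules at ωB97M-V/def2-TZVP//B3LYP-D3(BJ)/def2-SVP in the gas phase. The low modes come next, with a 30.5 kcal/mol barrier in free energy (low modes after Grimme, 1 atm) above the separated molecules at ωB97M-V/def2-TZVP//B3LYP-D3(BJ)/def2-SVP in the gas phase. The standard state is the final switch, with a 28.4 kcal/mol barrier in free energy (harmonic, 1 M) above the separated molecules at ωB97M-V/def2-TZVP//B3LYP-D3(BJ)/def2-SVP in the gas phase and a 28.6 kcal/mol barrier in free energy (low modes after Grimme, 1 M) above the separated molecules at ωB97M-V/def2-TZVP//B3LYP-D3(BJ)/def2-SVP in the gas phase.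

All of those start from the separated molecules. Where else can the count start? The two partners also form a complex, and from that minimum the calculation has a 21.5 kcal/mol barrier in electronic energy above the complex of the two partners at ωB97M-V/def2-TZVP//B3LYP-D3(BJ)/def2-SVP in the gas phase. The same complex carries a 20.2 kcal/mol barrier in enthalpy above the complex of the two partners at ωB97M-V/def2-TZVP//B3LYP-D3(BJ)/def2-SVP in the gas phase. With free energy it carries a 23.4 kcal/mol barrier in free energy (low modes after Grimme, 1 atm) above the complex of the two partners at ωB97M-V/def2-TZVP//B3LYP-D3(BJ)/def2-SVP in the gas phase.

Now where the step leads. The separated molecules give a reaction energy of -43.3 kcal/mol in electronic energy between the separate, relaxed molecules of the two sides at ωB97M-V/def2-TZVP//B3LYP-D3(BJ)/def2-SVP in the gas phase. The blind forecast of -45.0 kcal/mol for the reaction energy in electronic energy between the separate, relaxed molecules of the two sides at ωB97M-V/def2-TZVP//B3LYP-D3(BJ)/def2-SVP in the gas phase proved 1.7 kcal/mol too low, which counts as a hit. The path shows a reaction energy of -25.8 kcal/mol in electronic energy between the minima at the two ends of the path at B3LYP-D3(BJ)/def2-SVP in the gas phase. The same path has a reaction energy of -37.1 kcal/mol in electronic energy between the minima at the two ends of the path at ωB97M-V/def2-TZVP//B3LYP-D3(BJ)/def2-SVP in the gas phase.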